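`CC(C)C[N+:9]([BH3-:7])=[CH2:1]`

An isobutyl group, a methylene end C1 and a boron atom B7 sit on the nitrogen N9 in the step `CC(C)C[N+:9]([BH3-:7])=[CH2:1]>>CC(C)C[N:9]([BH2:7])[CH3:1]`. The step drawn here, read from left to right, is a hydride shift from boron to carbon in the Lewis adduct of a borane and an imine. The step starts from the Lewis adduct of the borane and the imine, and the B-N bond stays; the saddle point and the path are computed here for that adduct alone, in the gas phase. N9 has these three neighbours and bears a formal positive charge, with its double bond going to C1. The isobutyl group is joined to N9 through its own methylene carbon. C1 carries two hydrogens and nothing beyond N9. B7 bears a formal negative charge and three hydrogens, one of them H7. As drawn, B7-H7 breaks, H7-C1 forms and C1-N9 drops to a single bond. In the product `[BH2:7][N:9]([CH3:1])CC(C)C`, C1 is a methyl carbon on N9, B7 bears two hydrogens, and N9 and B7 carry no formal charge. The class here is one where one molecule passes through the saddle point; the barriers stand above the reactant at its lowest located minimum, and B3LYP-D3(BJ)/def2-SVP, gas phase, supplied energies, geometries and harmonic frequencies. At absolute zero the vibrations still hold energy, the zero-point energy; its change up to the saddle point corrects the electronic barrier. A correction of -1.6 kcal/mol leads from this step's barrier of 30.2 kcal/mol in electronic energy to 28.6 kcal/mol with zero-point energy. 108 of this class's steps give a median correction of -1.4 kcal/mol; their middle four fifths span -1.7 kcal/mol to -0.9 kcal/mol; the step told here lies inside that range. Take 1.4 kcal/mol off a further step's electronic barrier to estimate its barrier with zero-point energy; of the class's counted steps at least four in five lay within the margin, 0.5 kcal/mol. What the median correction gives here, 28.8 kcal/mol, misses the computed 28.6 kcal/mol by 0.2 kcal/mol: inside the margin.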